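The acetoxymethyl member, `CC(=O)OC[C:2]1=[C:4](Cl)[C:7](=[O:6])[C:9](=[O:5])[O:1]1`, and the 4-acetylphenyl member, `CC(=O)c1ccc([C:2]2=[C:4](Cl)[C:7](=[O:6])[C:9](=[O:5])[O:1]2)cc1`, both carry a five-membered ring with one oxygen in it. Going round that ring, the atoms are O1, C2, C4, C7 and C9. Chlorine sits on C4, O6 on C7 and O5 on C9. The one change is the group on C2, and C2 is itself a reacting atom, bonded to O1 and C4. The drawing of the step tells what has to happen. O1-C9 and C9-C7 break, and C9 leaves with O5 as carbon monoxide. O1-C2 rises to a double bond, C4-C2 drops to a single bond, C7-C4 rises to a double bond, and C9-O5 rises to a triple bond. The chlorine stays on C4 throughout.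

From the structures, the forecaster expected the aryl ring to help. The forecaster reasoned that the ring on C2 could conjugate with the carbonyl taking shape at O1-C2 in the transition state. It argued that the para acetyl group would trim this help without removing it. The forecaster judged that the saturated acetoxymethyl group would offer no such relief. The forecaster concluded that the 4-acetylphenyl member would have the lower barrier, and it guessed a figure for the gap.

What follows is electronic energy at ωB97M-V/def2-TZVP on geometries from B3LYP-D3(BJ)/def2-SVP in the gas phase wherever nothing else is named, with each barrier counted from the reactant at its lowest located minimum. The blind forecast that the 4-acetylphenyl member would have the lower barrier does not hold: the barrier in electronic energy above the reactant at its lowest located minimum at ωB97M-V/def2-TZVP//B3LYP-D3(BJ)/def2-SVP in the gas phase for the 4-acetylphenyl member, 32.6 kcal/mol, is higher than that for the acetoxymethyl member, 30.3 kcal/mol. On the size of the gap, the blind forecast of 1.5 kcal/mol for the gap by which the 4-acetylphenyl member would lie below the other, both barriers taken in electronic energy above the reactant at its lowest located minimum at ωB97M-V/def2-TZVP//B3LYP-D3(BJ)/def2-SVP in the gas phase, came out 3.8 kcal/mol too large. Read from one member to the other, the barrier in electronic energy above the reactant at its lowest located minimum at ωB97M-V/def2-TZVP//B3LYP-D3(BJ)/def2-SVP in the gas phase of the acetoxymethyl member lies 2.3 kcal/mol below that of the 4-acetylphenyl member.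

Now to the two transition states. The group on C2 stands next to O1, and the bond to ask about is O1-C9, with C9-C7 beside it. The bond orders are of Wiberg's kind, in the IAO basis, at B3LYP-D3(BJ)/def2-SVP. O1-C9 is further along than C9-C7 at the transition state of the acetoxymethyl member, and O1-C9 is further along than C9-C7 at the transition state of the 4-acetylphenyl member. Set side by side, the two members are about the same in the O1-C9 distance, the C9-C7 distance, the mean share of their change in bond order that the two breaking bonds have made and the synchronicity, all at the transition state. As for the place of the saddle point on the path, the transition state is late in both members.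

At the end of the step, with carbon monoxide gone, the reaction energy in electronic energy between the separate, relaxed molecules of the two sides at ωB97M-V/def2-TZVP//B3LYP-D3(BJ)/def2-SVP in the gas phase for the acetoxymethyl member, 16.0 kcal/mol, is lower than that for the 4-acetylphenyl member, 20.1 kcal/mol. For a second reading of the two barriers, the barrier in electronic energy above the reactant at its lowest located minimum at B3LYP-D3(BJ)/def2-SVP in the gas phase for the 4-acetylphenyl member, 35.0 kcal/mol, is higher than that for the acetoxymethyl member, 30.1 kcal/mol.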